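What would you think first, seeing these two molecules side by side? The forecaster thought of a ring closure in which each molecule has one end that seeks the other. Before we follow that thought, let us fix the names: partner A is `N#C[C:4]#[N+:9][O-:7]`, which bears C4, O7 and N9, and partner B is `CN(C)/[CH:3]=[CH:2]/C=O`, which bears C2 and C3. The whole step, with labels, is `N#C[C:4]#[N+:9][O-:7].CN(C)/[CH:3]=[CH:2]/C=O>>CN(C)[C@@H:3]1[O:7][N:9]=[C:4](C#N)[C@H:2]1C=O`. Read it off the drawing. The new bonds are C4-C2 and O7-C3, and with N9 between C4 and O7 the product contains a ring of five atoms. C4 carries a cyano group, C3 carries a dimethylamino group, and C2 carries a formyl group.

Now the forecaster's reasoning. The forecaster reasoned that the dimethylamino group would push electron density across the double bond toward C2. It reasoned that the cyano group should make C4 the electron-seeking end of its molecule. The natural pairing, to the forecaster, would therefore be C4 reaching for C2, and the forecaster pictured O7 coming up to C3 only as the ring closes. From this the forecaster expected the carbon-carbon contact to be the tighter of the two at the saddle point and the oxygen-carbon contact to be the wider one. What about the height of the climb? The forecaster argued that both molecules should be tuned toward each other in complementary directions, so that the barrier should be low. It thought that the s-cis arrangement would add nothing much to the cost. And where on the path would the saddle point sit? The forecaster expected it to be early, with the product geometry still distant.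

That is the whole of the forecast. You now turn to the optimised saddle point, where the reacting atoms form a ring of five atoms and the formyl group is s-cis to the C2-C3 double bond. How long is the carbon-carbon contact there? The optimised structure has C4-C2 measuring 2.20 Å at the transition state. On that distance, the forecast of 2.15 Å for C4-C2 came out 0.05 Å too short, which counts as a hit. For scale, the finished ring has C4-C2 measuring 1.51 Å at the product end of the path. And the oxygen end? There the geometry shows O7-C3 measuring 2.64 Å at the transition state. The forecast of 2.60 Å for O7-C3 came out 0.04 Å too short, which counts as a hit.

Lengths are one way to look at a bond; bond orders are another. A word on conventions: the charges are IAO charges and the bond orders are of Wiberg's kind, in the IAO basis, at B3LYP-D3(BJ)/def2-SVP. In these terms C4-C2 stands at 29% of its change in bond order at the transition state, and O7-C3 stands at 12% of its change in bond order. As for the sequence, along the path O7-C3 lags behind C4-C2. You can also ask how much charge passes between the molecules: partner A has taken up 0.24 e of charge at the transition state.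

How high is the climb? You need a convention for energies too: the level is ωB97X-D/def2-TZVP//B3LYP-D3(BJ)/def2-SVP in the gas phase and the energies are given in electronic energy, unless something else is named; a barrier is counted from the complex of the two partners. What does it cost each molecule to take up its shape at the saddle point? Here the electronic distortion energy of partner A at B3LYP-D3(BJ)/def2-SVP in the gas phase, 19.8 kcal/mol, is larger than that of partner B, 3.5 kcal/mol. Against that cost stands an electronic interaction energy of -17.8 kcal/mol between the two distorted partners at the transition state at B3LYP-D3(BJ)/def2-SVP in the gas phase. Beyond the saddle point the path ends with a reaction energy of -30.6 kcal/mol in electronic energy between the minima at the two ends of the path at ωB97X-D/def2-TZVP//B3LYP-D3(BJ)/def2-SVP in the gas phase. The climb itself comes out of the calculation as a 16.3 kcal/mol barrier in electronic energy above the complex of the two partners at ωB97X-D/def2-TZVP//B3LYP-D3(BJ)/def2-SVP in the gas phase. Concerning this height, the blind forecast of 9.0 kcal/mol for the barrier in electronic energy above the complex of the two partners at ωB97X-D/def2-TZVP//B3LYP-D3(BJ)/def2-SVP in the gas phase came out 7.3 kcal/mol too low.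

One question is left: where along the path does the saddle point stand? For this, on average the two forming bonds stand at 21% of their change in bond order at the transition state. The blind forecast that the transition state would be early holds: this is an early transition state.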